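Bonds to make and break in `COC(=O)[C:5]([C:9](C(=O)N(C)C)=[CH2:3])=[N+:2]=[N-:1]>>COC(=O)[C:5]1=[C:9](C(=O)N(C)C)[CH2:3][N:1]=[N:2]1`: C3-N1 is the one to make, and the drawing breaks none outright. C3-C9 and C5-N2 each drop to a single bond and C9-C5 rises to a double bond. As drawn, from left to right, this step is a 1,5-electrocyclisation of a vinyldiazo compound to a 3H-pyrazole.

Reactant first. C5 carries the methyl ester group and the diazo group, with N2 formally positive and N1, the chain end, formally negative. C9 is bonded to C5 and carries the dimethylamide group and the terminal methylene C3, which has two hydrogens. The two chain ends, N1 and C3, are the atoms that link up.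

New in the product is a five-membered ring of three carbons and two nitrogens, and the formal charges on N2 and N1 are gone. N1 now bears C3 and has a double bond to N2, C3 is a ring methylene between N1 and C9, and C5 bears N2 and the ester group.

The geometries come from B3LYP-D3(BJ)/def2-SVP; the barriers, electronic energies in the gas phase, count from the reactant at its lowest located minimum. -1.1 kcal/mol: by so much this step's barrier moves from B3LYP/def2-SVP, 27.1 kcal/mol, to B3LYP-D3(BJ)/def2-SVP, 26.0 kcal/mol. In its class, 65 steps computed alike, the same change comes to -0.3 kcal/mol in the median and to between -0.7 kcal/mol and -0.1 kcal/mol in eight of ten: this step lies under the lower end of that span. In the median the class hardly moves, by -0.3 kcal/mol: what matters is the allowance; for a next step of this class computed alike, add the class's median to its barrier at B3LYP/def2-SVP and allow 0.4 kcal/mol either way for the barrier at B3LYP-D3(BJ)/def2-SVP: it held in eight of ten or more of these steps. Taken as it is, this step's barrier at B3LYP/def2-SVP misses the one at B3LYP-D3(BJ)/def2-SVP by 1.1 kcal/mol; with the median added the sum reads 26.8 kcal/mol and misses by 0.8 kcal/mol: outside the allowance. This step is itself among the 65 steps counted.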